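In `CC(=O)[C:5]1=[C:7](C)[CH2:4][S:3](=O)(=O)[CH2:2]1` an acetyl group sits on C5 and a methyl group on C7, the two carbons of the ring double bond. On the other side stand the diene `CC(=O)[C:5]([C:7](C)=[CH2:4])=[CH2:2]` and sulfur dioxide, `O=S=O`. The step drawn here, read from left to right, is a cheletropic loss of sulfur dioxide from a 3-sulfolene to a diene.

Notes on the drawing. The ring of the reactant has five members: four carbons and one sulfur. S3 carries two oxygens, each drawn with a double bond, and its two ring neighbours are the methylene carbons C2 and C4. C2 is bonded to C5, the carbon with the acetyl group. C4 is bonded to C7, the carbon with the methyl group. Two bonds break: C4-S3 and C2-S3. S3 leaves the carbon skeleton with its two oxygens, as a separate small molecule. No pair of atoms gets a connection it lacked on the left, so the new bonds here are the new double bonds. C4-C7 rises to a double bond. C5-C2 rises to a double bond. C7-C5 drops to a single bond. In the diene, C2 and C4 are the two methylene ends, and C5 and C7 are the inner carbons.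

By reaction energy is meant the difference between the separate, relaxed molecules of the two sides; the comparison is of electronic energies in the gas phase; one set of geometries, optimised at B3LYP-D3(BJ)/def2-SVP, serves both levels. This step's reaction energy is 11.9 kcal/mol at B3LYP-D3(BJ)/def2-SVP and 16.6 kcal/mol at B3LYP-D3(BJ)/def2-TZVP: a shift of +4.7 kcal/mol. In this class, with 493 steps counted, the shift has its median at +4.1 kcal/mol; +2.3 kcal/mol to +5.6 kcal/mol holds eight of ten; this step, one of those counted, lies inside that span. For a further step of this class, add 4.1 kcal/mol to the value at B3LYP-D3(BJ)/def2-SVP, and the result estimates its reaction energy at B3LYP-D3(BJ)/def2-TZVP; the margin is 1.8 kcal/mol, that span's farthest reach from its median; what the margin covers is the shift's spread among the counted steps, not the error of either level. This step by the rule: 11.9 kcal/mol plus 4.1 kcal/mol comes to 16.0 kcal/mol, against 16.6 kcal/mol at B3LYP-D3(BJ)/def2-TZVP; the difference, 0.6 kcal/mol, is inside the margin.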